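`COc1cc[c:4](-[c:8]2[n:2][o:3][c:5](=O)[o:9]2)cc1`

One bond has to form, C4-N2, and three have to break: C4-C8, N2-O3 and C5-O9. What else has to be known before any number? The drawn structures answer part of it. In `COc1cc[c:4](-[c:8]2[n:2][o:3][c:5](=O)[o:9]2)cc1` the methoxyphenyl ring carries, at C4, a ring of five atoms: C8, N2, O3, C5 and O9, with a carbonyl oxygen on C5. C8-O9 rises to a double bond. O3-C5 rises to a double bond. The aryl carbon C4 ends on N2, and N2, C8 and O9 stay in `COc1ccc(N=C=O)cc1`, while C5 leaves with O3 and its carbonyl oxygen as `O=C=O`. All of this belongs to the same step.

The saddle point of this step and the minima on both sides were optimised at B3LYP-D3(BJ)/def2-SVP, and every other level here is a single point on those geometries. A sceptic now has three questions. How high is the barrier at the geometry's own level? What do the other levels give for this same saddle point? And how far, and in which direction, does each of them differ from the geometry's own level?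

Barriers are counted from the reactant at its lowest located minimum; unless something else is named they are given in electronic energy, in the gas phase, at B3LYP-D3(BJ)/def2-SVP. On that footing the step has a barrier of 41.5 kcal/mol in electronic energy above the reactant at its lowest located minimum at B3LYP-D3(BJ)/def2-SVP in the gas phase. Three other levels remain to be asked, one at a time. The first of them returns a barrier of 40.4 kcal/mol in electronic energy above the reactant at its lowest located minimum at B3LYP/6-31G(d)//B3LYP-D3(BJ)/def2-SVP in the gas phase. The second returns a barrier of 37.0 kcal/mol in electronic energy above the reactant at its lowest located minimum at B3LYP-D3(BJ)/def2-TZVP//B3LYP-D3(BJ)/def2-SVP in the gas phase. The third returns a barrier of 45.7 kcal/mol in electronic energy above the reactant at its lowest located minimum at PBE0-D3(BJ)/def2-TZVP//B3LYP-D3(BJ)/def2-SVP in the gas phase.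

What of the two ends of the step, taken apart from the saddle point? The geometry's own level has a -38.9 kcal/mol reaction energy in electronic energy between the separate, relaxed molecules of the two sides at B3LYP-D3(BJ)/def2-SVP in the gas phase. Next in the same order comes a -37.3 kcal/mol reaction energy in electronic energy between the separate, relaxed molecules of the two sides at B3LYP/6-31G(d)//B3LYP-D3(BJ)/def2-SVP in the gas phase. Then comes a -42.7 kcal/mol reaction energy in electronic energy between the separate, relaxed molecules of the two sides at B3LYP-D3(BJ)/def2-TZVP//B3LYP-D3(BJ)/def2-SVP in the gas phase. The last entry is a -34.5 kcal/mol reaction energy in electronic energy between the separate, relaxed molecules of the two sides at PBE0-D3(BJ)/def2-TZVP//B3LYP-D3(BJ)/def2-SVP in the gas phase.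

That leaves the size and direction of each difference in the barrier. How far does the first single point stand from the geometry's own level? Going from B3LYP-D3(BJ)/def2-SVP to B3LYP/6-31G(d)//B3LYP-D3(BJ)/def2-SVP, in electronic energy in the gas phase, lowers the barrier, counted from the reactant at its lowest located minimum, by 1.1 kcal/mol. And the second? Going from B3LYP-D3(BJ)/def2-SVP to B3LYP-D3(BJ)/def2-TZVP//B3LYP-D3(BJ)/def2-SVP, in electronic energy in the gas phase, lowers the barrier, counted from the reactant at its lowest located minimum, by 4.5 kcal/mol. And the third? Going from B3LYP-D3(BJ)/def2-SVP to PBE0-D3(BJ)/def2-TZVP//B3LYP-D3(BJ)/def2-SVP, in electronic energy in the gas phase, raises the barrier, counted from the reactant at its lowest located minimum, by 4.2 kcal/mol.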